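In `O=S(=O)(c1ccccc1)[CH:1]=[N+:5]=[N-:6]` the carbon C1 carries one hydrogen and a phenylsulfonyl group, whose sulfur stands directly on C1, and it is doubly bonded to N5; N5 bears a formal positive charge and is doubly bonded to the terminal nitrogen N6, which bears a formal negative charge. In `CO[C:7]#[CH:4]` the triple bond C7-C4 has a methoxy group on C7, joined through its oxygen, and a hydrogen on C4. The reaction as drawn is `O=S(=O)(c1ccccc1)[CH:1]=[N+:5]=[N-:6].CO[C:7]#[CH:4]>>CO[C:7]1=[CH:4][N:6]=[N:5][C@H:1]1S(=O)(=O)c1ccccc1`. As drawn, from left to right, this step is a 1,3-dipolar cycloaddition of a diazo compound to an alkyne. The diazo compound supplies three ring atoms, the chain C1, N5 and N6, and the alkyne supplies two, C7 and C4. All atoms of both reactants end up in the one product. Two new bonds form: C1-C7 joins the sulfonyl-bearing carbon to the methoxy-bearing carbon, and N6-C4 joins the terminal nitrogen to the hydrogen-bearing alkyne carbon. C1-N5 drops to a single bond, and C7-C4 drops to a double bond. N6-N5 is drawn as a double bond on both sides of the arrow. The bonds to sulfur, to the methoxy oxygen and to the two hydrogens stay as drawn, as does the phenyl ring. The product is a neutral ring closed through C1, C7, C4, N6 and N5, and the formal charges on nitrogen are gone. C1 is now a saturated carbon with four neighbours, namely hydrogen, sulfur, N5 and C7, and it is drawn with a defined configuration. The sulfonyl and methoxy groups stand on adjacent ring atoms, C1 and C7. Both barriers are electronic energies in the gas phase, counted from the separated molecules, on geometries from B3LYP-D3(BJ)/def2-SVP. This step's barrier reads 11.0 kcal/mol at B3LYP-D3(BJ)/def2-SVP and 15.1 kcal/mol at B3LYP-D3(BJ)/def2-TZVP, a move by +4.1 kcal/mol. Over 226 steps of the class, computed alike, that change has a median of +2.8 kcal/mol; its middle eight tenths run from +1.8 kcal/mol to +4.6 kcal/mol: this step lies inside that span. For a next step of this class computed alike: add the class's median to the barrier at B3LYP-D3(BJ)/def2-SVP and allow for 1.8 kcal/mol: so near the sum came to the barrier at B3LYP-D3(BJ)/def2-TZVP in eight of ten or more of these steps. For this step too the sum came within the allowance: 13.8 kcal/mol, 1.3 kcal/mol from its barrier at B3LYP-D3(BJ)/def2-TZVP.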